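`C1CC1[C:4]#[N+:7][O-:9].N#C/[CH:1]=[CH:2]/Cl>>N#C[C@H:1]1[C:4](C2CC2)=[N:7][O:9][C@@H:2]1Cl`

`C1CC1[C:4]#[N+:7][O-:9].CO/[CH:2]=[CH:1]/C#N>>CO[C@H:2]1[O:9][N:7]=[C:4](C2CC2)[C@@H:1]1C#N`

The two reactions drawn here belong to one class: read from left to right, each is a 1,3-dipolar cycloaddition of a nitrile oxide to an alkene.

The two structures differ at one place: C2 of the alkene carries a chlorine atom in the chloro member and a methoxy group in the methoxy member. Everything else is the same in both drawings. The nitrile oxide has a cyclopropyl ring on C4, and C4 is triple-bonded to the positively charged N7, which is joined to the negatively charged O9. The alkene has a double bond between C1 and C2, with a cyano group on C1 and the changed group on C2, drawn on opposite sides of that double bond. In both reactions two new bonds form, C4-C1 and O9-C2, and no bond breaks. C1-C2 drops to a single bond, and C4-N7 ends as a double bond. The changed group stands directly on C2, an atom that takes a new bond to O9, and its own link to C2 stays intact. Each product is a five-membered ring of C1, C2, O9, N7 and C4 that carries the cyclopropyl group, the cyano group and the chlorine atom or methoxy group.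

Either member's barrier starts from the separated molecules; one set of geometries, from B3LYP-D3(BJ)/def2-SVP, serves both kinds of energy, and the harmonic frequencies come from there too; at 1.0 kcal/mol or less a gap counts as too close to call; the level B3LYP-D3(BJ)/def2-SVP and the gas phase hold for every barrier here; to get the zero-point-corrected energy, the harmonic vibrations' zero-point energy is added to the electronic energy.

For the chloro member the barrier in electronic energy is 8.0 kcal/mol, for the methoxy member it is 7.5 kcal/mol; with 0.5 kcal/mol between the two, the barriers are too close to call.

The barriers in the zero-point-corrected energy are 9.0 kcal/mol for the chloro member and 7.9 kcal/mol for the methoxy member; between the two lies a gap of 1.1 kcal/mol, the methoxy member being the lower.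

The change from electronic energy to the zero-point-corrected energy moves the chloro member's barrier by +1.0 kcal/mol and the methoxy member's by +0.4 kcal/mol; taken as the methoxy member's barrier less the chloro member's, the gap is -0.5 kcal/mol in electronic energy and -1.1 kcal/mol in the zero-point-corrected energy, a move of 0.6 kcal/mol.

Among 781 counted pairs that 884 reactions of the class form, a gap moves by 0.2 kcal/mol in the median where a barrier moves by 0.8 kcal/mol (sizes alone), and by 0.4 kcal/mol or less in eight pairs of ten; where the gap is called in electronic energy, in 445 pairs, the order holds in the zero-point-corrected energy in 422, turns in none and is too close to call in 23; this pair is one of those counted.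

Turning to a further pair of the class, the gap in electronic energy carries over to the zero-point-corrected energy as it is, within 0.4 kcal/mol in eight cases of ten; a barrier by itself moves by 0.8 kcal/mol in the median, at least twice as far as a gap (0.2 kcal/mol); what is counted is how the change of the kind of energy carries through a pair, not the error of the harmonic treatment.

With 0.6 kcal/mol, the move of this pair's gap lies beyond the 0.4 kcal/mol that eight of ten keep; the order of the two is too close to call in electronic energy and called in the zero-point-corrected energy, with the methoxy member the lower.

How often such an estimate holds was counted on some computed cases of the class; for further cases it may hold less often.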